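`O=[C:1]=[CH:8]F.COC[CH:3]=[O:2]`

A fluorine atom and a hydrogen atom sit on C8, the end carbon of fluoroketene, `O=[C:1]=[CH:8]F`. C8 is doubly bonded to C1, and C1 is doubly bonded to an oxygen atom, so the three atoms form a chain of two adjacent double bonds and C1 carries no substituent of its own. The partner is methoxyacetaldehyde, `COC[CH:3]=[O:2]`, whose reacting atoms are those of the formyl group: C3 is doubly bonded to O2 and carries a hydrogen atom and a methoxymethyl group. The methoxy oxygen stands two bonds from C3, with a methylene carbon between them, and carries a methyl group on its other side. O2 carries nothing besides its bond to C3. The two molecules join at two sites in the same step. The new bond C8-C3 forms between the end carbon of one partner and the formyl carbon of the other, and the new bond C1-O2 forms between the central carbon and the formyl oxygen. C8-C1 drops to a single bond, and C3-O2 drops to a single bond.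

The product, `COC[C@@H:3]1[O:2][C:1](=O)[C@@H:8]1F`, contains a four-membered ring of three carbons and one oxygen. Its ring atoms run C1, C8, C3, O2 and back to C1. C1 keeps its oxygen as an exocyclic carbonyl group, so the ring is a lactone with O2 as its ring oxygen. The fluorine atom and a hydrogen atom remain on C8, now placed between C1 and C3. The methoxymethyl group and a hydrogen atom remain on C3, now placed between C8 and O2. Both C3 and C8 are stereocentres, each drawn with a defined configuration.

30 reactions that we have computed ourselves make up a card of this reaction's class: each, as drawn, a [2+2] cycloaddition of a ketene with a carbonyl compound to a beta-lactone, each with a path that joins its two ends; all of them pair a monosubstituted ketene with an aliphatic aldehyde, come from parent structures in which the group on the ketene's end carbon and the group on the aldehyde's carbonyl carbon are varied, and have 7 to 9 non-hydrogen atoms in all. A barrier counts from the separated molecules; all energies are electronic, at ωB97M-V/def2-TZVP//B3LYP-D3(BJ)/def2-SVP in the gas phase. Eight of ten barriers of the card lie between 11.7 kcal/mol and 23.1 kcal/mol; the median is 18.2 kcal/mol. With each member left out in turn, the median of the others misses its barrier by 3.0 kcal/mol on the mean and comes within two kcal/mol for 50% of them. Left out in its turn, this reaction is given 18.3 kcal/mol. Its calculated barrier is 11.6 kcal/mol. That lies at the lower edge of the span of the card's middle eight tenths. The estimate came out 6.7 kcal/mol too high, a miss larger than the card's mean error of 3.0 kcal/mol. At the saddle point, C8-C3 measures 2.32 Å to 2.46 Å in eight of ten of the card's reactions, 2.40 Å by the card's estimate and 2.33 Å in the calculation; C1-O2 measures 1.59 Å to 1.80 Å in eight of ten of the card's reactions, 1.73 Å by the card's estimate and 1.89 Å in the calculation. The saddle point is early, judged by how far the bond changes have come.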